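The bonds to be made and broken stand in `[H]/N=[CH:5]\[CH:6](O)/[N:7]=[N:8]/C>>[H]/N=[CH:5]\[N:8](C)/[N:7]=[CH:6]/O`: C5-N8 has to form and C6-C5 has to break. In this step a carbon-nitrogen bond forms, a carbon-carbon bond breaks, a carbon-nitrogen single bond becomes a double bond and a nitrogen-nitrogen double bond becomes a single bond; the steps of its class, steps that start from one molecule, taken from a public data set and computed anew, all share this pattern of bonds between the same elements. Of a structure only the changing bonds, and which of them have an atom in common, decide on membership; 10 non-hydrogen atoms is the largest member's size. What do you start from? You have an open chain with no ring in it. C5 carries one hydrogen and a double bond to an imine nitrogen, which bears a hydrogen of its own. C6, its neighbour, carries a hydrogen, a hydroxyl group and a single bond to N7. N7 and N8 make up an azo unit, and N8 carries a methyl group. And what has to happen? The imine unit on C5 shifts from C6 to N8, C6-N7 rises to a double bond and N7-N8 drops to a single bond. At the saddle point the reacting atoms C5, C6, N7 and N8 form a ring of four atoms. What is new in the product, `[H]/N=[CH:5]\[N:8](C)/[N:7]=[CH:6]/O`? N8 now bears three single bonds, to the methyl carbon, C5 and N7, and C6 now bears its hydroxyl group and its hydrogen beside a double bond to N7. Barriers from the minimum at the reactant end of the path, in electronic energy, in the gas phase, on geometries optimised at B3LYP-D3(BJ)/def2-SVP. This step's barrier is 64.0 kcal/mol at B3LYP/def2-SVP and 63.7 kcal/mol at B3LYP-D3(BJ)/def2-SVP: it moves by -0.3 kcal/mol. Of its class 32 steps are computed alike: for them that move has a median of -0.4 kcal/mol, and eight of ten lie between -0.8 kcal/mol and +0.3 kcal/mol: this step lies inside that span. The class's median move is small, -0.4 kcal/mol, so it is the allowance that counts; take the barrier at B3LYP/def2-SVP of a next step computed alike and add the median of its class; the barrier at B3LYP-D3(BJ)/def2-SVP should lie within 0.7 kcal/mol of that: in the class itself that held for eight of ten or more of the steps. Left as it stands, this step's 64.0 kcal/mol at B3LYP/def2-SVP lies 0.3 kcal/mol from its barrier at B3LYP-D3(BJ)/def2-SVP; with the median added the sum reads 63.6 kcal/mol and misses by 0.1 kcal/mol: within the allowance. This step is itself among the 32 steps counted.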